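Question: for the rearrangement `C/[CH:9]=[CH:6]\[O:2]/[CH:3]=N\N>>C[CH:9]([CH:6]=[O:2])/[CH:3]=N\N`, what would be foreseen from the structures alone for the barrier, the two changing bond lengths and the position of the transition state, and what does the calculation give?

The forecaster thought at once of a shift of C3 from oxygen to carbon within a small ring. It reasoned that a cyclic arrangement of this size is a constrained one, and that a shift of this kind should carry a high barrier. The forecaster argued that the nitrogen atoms next to the migrating carbon would feed lone-pair density into it. It pictured C3 with positive character at the transition state, and it pictured the oxygen and the two vinyl carbons with enolate-like negative character. The forecaster concluded that such ion-pair character should bring the barrier down, but it thought that the constraint of the ring would remain. On the position, the forecaster judged that the product should be the more stable side. It reasoned also that both bonds would have to reorganise at once within the ring, so the transition state was expected to be central. The migrating carbon was expected to sit between O2 and C9, with the breaking bond stretched and the forming bond still long.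

Now the structures themselves. In the reactant `C/[CH:9]=[CH:6]\[O:2]/[CH:3]=N\N`, O2 joins the vinyl carbon C6 to the carbon C3, which is doubly bonded to nitrogen, and C9 bears the methyl group. In the product `C[CH:9]([CH:6]=[O:2])/[CH:3]=N\N`, C3 is bonded to C9. Between the two pictures C3-O2 breaks and C3-C9 forms. C6-C9 drops to a single bond, and C6-O2 rises to a double bond. The reacting atoms C3, O2, C6 and C9 form a ring of four atoms at the transition state.

For the geometry, the calculation gives C3-O2 at 1.97 Å and C3-C9 at 2.22 Å at the transition state. A word on terms is needed next: by bond order is meant the Wiberg bond order in the IAO basis, by charge the IAO charge, at B3LYP-D3(BJ)/def2-SVP on the data set's geometries. For the migrating carbon's two bonds the calculation gives a bond order of 0.37 for C3-O2 at the transition state and a bond order of 0.29 for C3-C9. In the three-atom unit that C3 spans it gives a bond order of 1.39 for C6-C9 and a bond order of 1.37 for C6-O2. On how far each has come: C3-O2 stands at 64% of its change in bond order, and C3-C9 stands at 29% of its change in bond order. At the transition state, C3-C9 is less advanced than C3-O2. On average the two forming and breaking bonds stand at 46% of their change in bond order at the transition state. For the charges the calculation gives 0.13 e on C3, -0.27 e on C9 and -0.48 e on O2.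

The question of height remains, and for it a convention: the level is B3LYP-D3/TZVP in the gas phase and the energies are given in electronic energy, unless something else is named; a barrier is counted from the reactant as the data set optimised it on its own. Bond orders and charges are ours, at B3LYP-D3(BJ)/def2-SVP on the geometries of the RGD1 data set; the energies are that set's own, at B3LYP-D3/TZVP; the set assigned the saddle point to this reaction with a trained classifier, and it reports no path followed from it at a DFT level. The data set lists this step in the opposite direction: the side told here as the reactant is the one that it lists as the product, and the barrier told here is counted from the data set's own energies of the saddle point and of that side. The calculation gives a 63.8 kcal/mol barrier in electronic energy at B3LYP-D3/TZVP in the gas phase (above the reactant as the data set optimised it on its own). Between the two sides it gives a -12.0 kcal/mol reaction energy in electronic energy at B3LYP-D3/TZVP in the gas phase (between the molecules of the two sides, each as the data set optimised it on its own). For the way back it gives a 75.8 kcal/mol reverse barrier in electronic energy at B3LYP-D3/TZVP in the gas phase (above the product as the data set optimised it on its own).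

The verdicts come item by item. On the barrier: the blind forecast of 40.0 kcal/mol for the barrier in electronic energy at B3LYP-D3/TZVP in the gas phase (above the reactant as the data set optimised it on its own) came out 23.8 kcal/mol too low. On the breaking bond: the blind forecast of 1.95 Å for C3-O2 at the transition state came out 0.02 Å too short, which counts as a hit. On the forming bond: the forecast of 2.15 Å for C3-C9 came out 0.07 Å too short, which counts as a hit. On the position of the saddle point: the blind forecast that the transition state would be central holds: this is a central transition state.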